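`CC(C)(C)[C@H:1]1[CH:5]=[CH:3][CH2:2][O:4][C:6]1=O>>CC(C)(C)/[CH:1]=[CH:5]/[CH:3]=[CH2:2].O=[C:6]=[O:4]`

`O=[C:6]1[O:4][CH2:2][CH:3]=[CH:5][C@@H:1]1Cc1ccccc1>>O=[C:6]=[O:4].c1ccc(C/[CH:1]=[CH:5]/[CH:3]=[CH2:2])cc1`

Read from left to right, both reactions drawn here are of one class: each is a retro-hetero-Diels-Alder loss of carbon dioxide from a 3,6-dihydro-2-pyranone to a diene.

The single change between the two structures lies on C1: the tert-butyl member carries a tert-butyl group there, and the benzyl member carries a benzyl group, joined through its methylene carbon. The rest of the two reactants is drawn alike. Each reactant is a six-membered cyclic ester, with one oxygen and five carbons in the ring and one carbon-carbon double bond. Going round the ring, C1 is bonded to C5, C5 is double-bonded to C3, C3 is bonded to the methylene carbon C2, C2 to the ring oxygen O4, O4 to the carbonyl carbon C6, and C6 back to C1. In both members two ring bonds break, C1-C6 and C2-O4, and no bond forms between atoms that were unbonded. C1-C5 and C3-C2 each rise to a double bond, C5-C3 drops to a single bond, and O4-C6 rises to a double bond. The varied group sits directly on C1, an atom that loses a bond. The products are carbon dioxide, built from C6, O4 and the carbonyl oxygen, and a diene running C1, C5, C3, C2, with the varied group on its end carbon C1 and a methylene end at C2.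

Electronic energy and the gas phase apply to every barrier here; the two barriers have the same kind of zero: the reactant at its lowest located minimum; two barriers that lie 1.0 kcal/mol or less apart count as too close to call; the geometries come from B3LYP-D3(BJ)/def2-SVP for both levels.

At M06-2X/def2-TZVP one finds a barrier of 47.7 kcal/mol for the tert-butyl member and of 45.8 kcal/mol for the benzyl member: the two lie 1.9 kcal/mol apart, and the benzyl member has the lower barrier.

For the tert-butyl member the barrier at ωB97M-V/def2-TZVP is 46.0 kcal/mol, for the benzyl member it is 44.4 kcal/mol; between the two lies a gap of 1.6 kcal/mol, the benzyl member being the lower.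

The barriers move by -1.7 kcal/mol for the tert-butyl member and by -1.4 kcal/mol for the benzyl member between M06-2X/def2-TZVP and ωB97M-V/def2-TZVP; taken as the benzyl member's barrier less the tert-butyl member's, the gap is -1.9 kcal/mol at M06-2X/def2-TZVP and -1.6 kcal/mol at ωB97M-V/def2-TZVP, a move of 0.3 kcal/mol.

Among 387 counted pairs that 306 reactions of the class form, a barrier's move has a median size of 1.5 kcal/mol, a gap's move one of 0.2 kcal/mol, and eight of ten gaps move by no more than 0.4 kcal/mol; among the 255 pairs with a called gap at M06-2X/def2-TZVP the order is the same at ωB97M-V/def2-TZVP for 243, the other way round for none and too close to call for 12; this pair is among those counted.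

Where a further pair of the class comes in, carry the gap over from M06-2X/def2-TZVP to ωB97M-V/def2-TZVP unchanged and allow 0.4 kcal/mol, which covers eight cases of ten; a single barrier is another matter: its median move, 1.5 kcal/mol, is at least twice the gap's, 0.2 kcal/mol; the 0.4 kcal/mol comes from the spread of the gaps' moves and says nothing of the error of either level.

With 0.3 kcal/mol, the move of this pair's gap lies within the allowance of 0.4 kcal/mol; the pair's order holds: the benzyl member has the lower barrier at M06-2X/def2-TZVP and at ωB97M-V/def2-TZVP.

How often such an estimate holds was counted on some computed cases of the class; for further cases it may hold less often.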